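In `CC(=O)[C:6]#[N+:9][O-:5]` the carbon C6 bears an acetyl group: the carbonyl carbon of that group is bonded directly to C6 and also carries a methyl group. C6 has no hydrogen and is joined by a triple bond to N9, which has a formal positive charge. N9 is joined by a single bond to O5, which has a formal negative charge. In `CC(C)(C)[C:3]#[CH:1]` the triple bond runs between C3 and C1. C3 bears a tert-butyl group, whose quaternary carbon is bonded to C3 and to three methyl groups. C1 is the terminal alkyne carbon and carries one hydrogen. The product as drawn is `CC(=O)[c:6]1[n:9][o:5][cH:1][c:3]1C(C)(C)C`. As drawn, from left to right, this step is a 1,3-dipolar cycloaddition of a nitrile oxide to an alkyne.

Two bonds form. The new bond C6-C3 joins the acetyl-bearing carbon of the nitrile oxide to the tert-butyl-bearing carbon of the alkyne. The new bond O5-C1 joins the oxygen of the nitrile oxide to the terminal alkyne carbon. No bond breaks as drawn. C6-N9 drops to a double bond in the product, and C3-C1 also drops to a double bond there. N9-O5 is drawn as a single bond on both sides. The product carries no formal charges.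

The product is an isoxazole, a flat drawing of a five-membered ring that runs O5, N9, C6, C3, C1 and back to O5. The acetyl group stays on C6 and the tert-butyl group stays on C3, which places the two groups on neighbouring ring atoms. C1 keeps its hydrogen and stands between C3 and O5 in the ring. Neither the acetyl group nor the tert-butyl group changes a bond of its own in this step.

At the saddle point the reacting atoms C6, N9, O5, C1 and C3 form a ring of five atoms. A path was followed from that saddle point down to both ends. How far have C6-C3 and O5-C1 come at the saddle point, and where does this step stand among its like?

At B3LYP-D3(BJ)/def2-SVP in the gas phase: electronic energies, counted from the complex of the two partners; a bond's progress is the share made of its change in Wiberg bond order between the path's two ends. 17.3 kcal/mol is the barrier, -75.7 kcal/mol the reaction energy. The saddle point has C6-C3 at 2.35 Å (bond order 0.25) and O5-C1 at 2.27 Å (bond order 0.21). 20%: so far, on the mean, the two forming bonds have come at the saddle point; over 118 steps of the class, computed alike, the median is 18%, and the middle eight tenths run from 16% to 20%: this step lies at the upper edge of that span, within a point of its end. Halved at the median of their reaction energies, -76.2 kcal/mol, these steps show a median of 17% at the saddle points of the more downhill half and of 19% in the other half: in this class the bonds have come less far at the saddle points of the more downhill steps; this step is of the less downhill half. Three classes computed alike, in the order of their median reaction energies, each with that median and with the median of how far the bonds have come at its saddle points: this step's own class, 118 steps: -76.2 kcal/mol, 18%; 32 steps of the kind a cycloreversion of a primary ozonide to a carbonyl oxide and a carbonyl compound: -10.1 kcal/mol, 54%; 34 steps of the kind a [2+2] cycloreversion of a beta-lactam to an alkene and an isocyanate: +13.8 kcal/mol, 66%. Eight of ten or more of the steps of this step's class keep within 2 points of its median; allow for as much on a next step of the class; less far the more downhill that next step is.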